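In `C[C:6]#[CH:1].C[BH:3]C>>C/[CH:6]=[CH:1]/[B:3](C)C`, a methyl group sits on C6 of propyne, next to the terminal carbon C1, which carries one hydrogen. C1 and C6 are the two ends of the triple bond of this alkyne. The second molecule, dimethylborane, is a neutral borane: its boron atom B3 bears two methyl groups and the hydrogen H3, and is bonded to these three atoms alone. B3 attaches to the terminal carbon, and the new bond C1-B3 forms; B3-H3 breaks, and H3 moves to the methyl-bearing carbon, where the new bond C6-H3 forms. In the product, an alkenylborane, C1 and C6 are joined by a double bond, C1 bears the boron atom, C6 bears the former H3, and B3 and H3 are drawn on the same side of the double bond. We have computed 32 reactions of this reaction's class ourselves and counted them into a card (a summary in numbers, counted over reactions of one class); as drawn, each of them is a hydroboration of an alkyne by a free monomeric borane, boron and hydrogen adding to one side over four centres; these reactions all pair a terminal alkyne with dimethylborane, or methoxyethyne with catecholborane; for each the path counted is the one that forms the new stereogenic double bond in the (E) form. Electronic energies throughout, at ωB97M-V/def2-TZVP//B3LYP-D3(BJ)/def2-SVP in the gas phase; barriers are measured from the separated molecules. Eight of ten barriers of the card lie between 0.0 kcal/mol and 3.4 kcal/mol; the median is 1.6 kcal/mol. Estimating each member by the median of all the others gives a mean absolute error of 1.6 kcal/mol, and 84% of the members come out within two kcal/mol. The other members' median gives this reaction 1.6 kcal/mol. The barrier that the calculation finds for this reaction is 2.2 kcal/mol. This reaction's barrier falls inside the span of eight of ten of the card's barriers. The estimate is 0.6 kcal/mol too low; this miss is smaller than the card's mean error, 1.6 kcal/mol. At the saddle point, for C1-B3 the card's middle eight tenths run from 1.74 Å to 1.82 Å, the card's estimate is 1.77 Å, the calculated length 1.75 Å; for C6-H3 the card's middle eight tenths run from 1.85 Å to 1.97 Å, the card's estimate is 1.87 Å, the calculated length 1.84 Å; for B3-H3 the card's middle eight tenths run from 1.23 Å to 1.25 Å, the card's estimate is 1.25 Å, the calculated length 1.25 Å.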